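I start with what is drawn. The diene `Br/[CH:1]=[CH:8]/[CH:6]=[CH2:2]` carries a bromine on C1, and its other end, C2, is a bare methylene. The dienophile `COC(=O)[C:7](Br)=[CH2:5]` carries a bromine and the ester group on C7, and its other end, C5, is a bare methylene. Two ends meet two ends, so two pairings exist.

I write them out. On the endo meta path, C1-C5 and C2-C7 form: `Br/[CH:1]=[CH:8]/[CH:6]=[CH2:2].COC(=O)[C:7](Br)=[CH2:5]>>COC(=O)[C@@:7]1(Br)[CH2:2][CH:6]=[CH:8][C@@H:1](Br)[CH2:5]1`. On the endo ortho path, C1-C7 and C2-C5 form: `Br/[CH:1]=[CH:8]/[CH:6]=[CH2:2].COC(=O)[C:7](Br)=[CH2:5]>>COC(=O)[C@:7]1(Br)[C@H:1](Br)[CH:8]=[CH:6][CH2:2][CH2:5]1`. Each pairing also has an exo path with the same new bonds: `Br/[CH:1]=[CH:8]/[CH:6]=[CH2:2].COC(=O)[C:7](Br)=[CH2:5]>>COC(=O)[C@:7]1(Br)[CH2:2][CH:6]=[CH:8][C@@H:1](Br)[CH2:5]1` and `Br/[CH:1]=[CH:8]/[CH:6]=[CH2:2].COC(=O)[C:7](Br)=[CH2:5]>>COC(=O)[C@@:7]1(Br)[C@H:1](Br)[CH:8]=[CH:6][CH2:2][CH2:5]1`. The endo and exo products of a pairing differ in their drawn configuration at C7. Four paths, then. In all four, C6-C8 rises to a double bond, and C2-C6, C8-C1 and C5-C7 each drop to a single bond. In all four, the reacting atoms form a ring of six atoms at the transition state, and the ester carbonyl is s-cis to the reacting C5-C7 double bond. Which of the four has the lowest barrier?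

What should the structures alone suggest? The forecaster reasoned that the bromine on C1 would donate weakly through its lone pair. It reasoned that the largest coefficient of the diene would then sit on C2. The forecaster thought that the ester group would pull density out of C5 and make it the best-accepting carbon. The forecaster argued that pairing C2 with C5 would be the electronically preferred primary bond. The forecaster judged that the ortho paths would keep that advantage despite a second bond between two substituted carbons. It expected that both ortho paths would lie below both meta paths. On endo against exo, the forecaster reasoned that the ester carbonyl would give a stabilising contact that the bromine could not match. The forecaster expected that each endo path would lie below its exo partner.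

What follows is electronic energy at ωB97M-V/def2-TZVP on geometries from B3LYP-D3(BJ)/def2-SVP in the gas phase wherever nothing else is named, with each barrier counted from the separated molecules. The blind forecast that the barriers would rise in the order the endo ortho path, the exo ortho path, the endo meta path and the exo meta path holds as far as the calculation tells them apart: in rising order of the barrier in electronic energy above the separated molecules at ωB97M-V/def2-TZVP//B3LYP-D3(BJ)/def2-SVP in the gas phase: the endo ortho path, 15.7 kcal/mol, and the exo ortho path, 15.8 kcal/mol, about the same; the endo meta path, 17.2 kcal/mol, and the exo meta path, 17.8 kcal/mol, about the same.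

I look closer at the ortho pair. The barrier in electronic energy above the separated molecules at ωB97M-V/def2-TZVP//B3LYP-D3(BJ)/def2-SVP in the gas phase of the endo ortho path and that of the exo ortho path lie 0.1 kcal/mol apart, which counts as about the same. I commit to that: the endo ortho path and the exo ortho path lie too close to name a winner. Now I set the meta paths against the endo ortho path. The barrier in electronic energy above the separated molecules at ωB97M-V/def2-TZVP//B3LYP-D3(BJ)/def2-SVP in the gas phase of the endo ortho path lies 1.5 kcal/mol below that of the endo meta path. For the other meta path, the barrier in electronic energy above the separated molecules at ωB97M-V/def2-TZVP//B3LYP-D3(BJ)/def2-SVP in the gas phase of the endo ortho path lies 2.1 kcal/mol below that of the exo meta path.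

Next I ask how far each transition state has come. Charges are IAO charges and bond orders are Wiberg bond orders in the IAO basis, at B3LYP-D3(BJ)/def2-SVP. The transition state is early in all four paths. I take the ortho pair: on average the two forming bonds stand at 34% of their change in bond order at the transition state of the endo ortho path; on average the two forming bonds stand at 34% of their change in bond order at the transition state of the exo ortho path. Then the meta pair: on average the two forming bonds stand at 35% of their change in bond order at the transition state of the endo meta path; on average the two forming bonds stand at 35% of their change in bond order at the transition state of the exo meta path.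

Now the balance between the two forming bonds. In rising order of the synchronicity at the transition state: the endo ortho path, 0.55, and the exo ortho path, 0.57, about the same; the endo meta path, 0.75, and the exo meta path, 0.77, about the same. I read the ortho pair by label. At the transition state of the endo ortho path, C2-C5 is further along than C1-C7, and at the transition state of the exo ortho path, C1-C7 is less advanced than C2-C5. On the meta side, C1-C5 is further along than C2-C7 at the transition state of the endo meta path.

The geometry step carries its own barriers, one per path. I note a barrier of 7.4 kcal/mol in electronic energy above the separated molecules at B3LYP-D3(BJ)/def2-SVP in the gas phase on the endo ortho path. Beside it stands a barrier of 7.9 kcal/mol in electronic energy above the separated molecules at B3LYP-D3(BJ)/def2-SVP in the gas phase on the exo ortho path. For the meta pair I note a barrier of 10.5 kcal/mol in electronic energy above the separated molecules at B3LYP-D3(BJ)/def2-SVP in the gas phase on the endo meta path. Beside that stands a barrier of 11.5 kcal/mol in electronic energy above the separated molecules at B3LYP-D3(BJ)/def2-SVP in the gas phase on the exo meta path.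

That leaves the products. In rising order of the reaction energy in electronic energy between the separate, relaxed molecules of the two sides at ωB97M-V/def2-TZVP//B3LYP-D3(BJ)/def2-SVP in the gas phase: the exo meta path, -51.5 kcal/mol, and the endo ortho path, -51.1 kcal/mol, and the endo meta path, -50.7 kcal/mol, about the same; the exo ortho path, -49.3 kcal/mol.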